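Two new bonds have to be made between `F[C:7]([CH:4]=[CH2:5])=[CH2:6]` and `COC(=O)[CH:9]=[CH2:8]`: C5-C9 forms and C6-C8 forms. Within the fluorinated partner C5-C4 drops to a single bond and C7-C6 drops to a single bond, while C4-C7 rises to a double bond. In the ester partner C9-C8 drops to a single bond. No bond is broken outright. The product `COC(=O)[C@H:9]1[CH2:5][CH:4]=[C:7](F)[CH2:6][CH2:8]1` carries the fluorine on C7 and the ester group on C9. At the transition state the reacting atoms form a ring of six atoms, the four-carbon unit is s-cis, and the approach is exo.

How high does this saddle point lie, and does the answer depend on the kind of energy quoted and on the point from which the count starts? A convention is needed: energies are given in electronic energy at ωB97M-V/def2-TZVP//B3LYP-D3(BJ)/def2-SVP in the gas phase, unless something else is named, and a barrier is counted from the separated molecules. For the bare surface the calculation finds a barrier of 17.8 kcal/mol in electronic energy above the separated molecules at ωB97M-V/def2-TZVP//B3LYP-D3(BJ)/def2-SVP in the gas phase.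

The kinds of energy are now taken in turn. With the vibrational ground level included, the same saddle point shows a barrier of 19.5 kcal/mol in electronic energy with zero-point energy above the separated molecules at ωB97M-V/def2-TZVP//B3LYP-D3(BJ)/def2-SVP in the gas phase. The enthalpy of activation is the difference in heat content between the transition state and its reference, that is, the electronic energy with zero-point and thermal terms and the pressure-volume term included. Here it appears as a barrier of 18.7 kcal/mol in enthalpy above the separated molecules at ωB97M-V/def2-TZVP//B3LYP-D3(BJ)/def2-SVP in the gas phase. At the level of the geometry, going from electronic energy to enthalpy at B3LYP-D3(BJ)/def2-SVP in the gas phase moves the barrier, counted from the separated molecules, by 0.9 kcal/mol, which counts as about the same. What does the free energy do to the number? The harmonic treatment yields a barrier of 32.3 kcal/mol in free energy (harmonic, 1 atm) above the separated molecules at ωB97M-V/def2-TZVP//B3LYP-D3(BJ)/def2-SVP in the gas phase. At the level of the geometry, going from electronic energy to free energy (harmonic, 1 atm) at B3LYP-D3(BJ)/def2-SVP in the gas phase raises the barrier, counted from the separated molecules, by 14.5 kcal/mol. When the low modes are handled after Grimme, the computed value is a barrier of 32.9 kcal/mol in free energy (low modes after Grimme, 1 atm) above the separated molecules at ωB97M-V/def2-TZVP//B3LYP-D3(BJ)/def2-SVP in the gas phase. The standard state is the remaining choice, and the other one leads to a barrier of 31.1 kcal/mol in free energy (low modes after Grimme, 1 M) above the separated molecules at ωB97M-V/def2-TZVP//B3LYP-D3(BJ)/def2-SVP in the gas phase.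

From where is the count taken? For two molecules that meet there is a second starting point. Counting from it, the optimised structures give a barrier of 19.7 kcal/mol in electronic energy above the complex of the two partners at ωB97M-V/def2-TZVP//B3LYP-D3(BJ)/def2-SVP in the gas phase. In free energy the same zero leads to a barrier of 22.6 kcal/mol in free energy (low modes after Grimme, 1 atm) above the complex of the two partners at ωB97M-V/def2-TZVP//B3LYP-D3(BJ)/def2-SVP in the gas phase. How far apart do the two zeros lie at the level of the geometry itself? There, counted from the complex of the two partners the barrier in electronic energy at B3LYP-D3(BJ)/def2-SVP in the gas phase is 3.0 kcal/mol higher than counted from the separated molecules. Keep basis-set superposition in mind: with a double-zeta basis, partners that sit close use each other's basis functions, so the complex and the saddle point both come out a few kcal/mol too low relative to the separated molecules.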